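`Fc1ccccc1[C:1](=[CH2:7])[N-:3][N+:5]#[C:2]c1ccccc1>>Fc1ccccc1[C:1]1=[N:3][N:5]=[C:2](c2ccccc2)[CH2:7]1`

`FC(F)[C:1](=[CH2:7])[N-:3][N+:5]#[C:2]c1ccccc1>>FC(F)[C:1]1=[N:3][N:5]=[C:2](c2ccccc2)[CH2:7]1`

Read from left to right, both reactions drawn here are of one class: each is a 1,5-electrocyclisation of an N-vinyl nitrile imine.

One group is swapped between these two structures, and it stands on C1: a 2-fluorophenyl ring in the 2-fluorophenyl member, a difluoromethyl group in the difluoromethyl member. Everything else is the same in both. Each starting material is an open chain. At one end is a methylene carbon, C7, double-bonded to C1. C1 is bonded to N3, which carries the negative formal charge. N3 is bonded to N5, which carries the positive one, and N5 is triple-bonded to C2. C2, at the other end, carries a plain phenyl ring.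

In both reactions the two ends of the chain join: C2-C7 forms, and no bond breaks as drawn. C1-C7 drops to a single bond, N3-C1 rises to a double bond, and C2-N5 is drawn triple on the left and double on the right.

The changed group has no share in the new bond. Its atom, C1, is bonded directly to C7, one of the two atoms that join. In the 2-fluorophenyl member, the fluorine stands on the ring carbon next to the one bonded to C1. In the difluoromethyl member, both fluorines stand on the carbon bonded to C1.

Each product is a neutral five-membered ring of three carbons and two neighbouring nitrogens. C7 ends up as the ring's methylene carbon, between C1 and C2.

The kind of energy and the medium stay the same throughout: electronic energy, in the gas phase; a gap is called only where it is larger than 1.0 kcal/mol; the zero of both barriers is the reactant at its lowest located minimum; both levels are asked on one set of geometries, optimised at B3LYP-D3(BJ)/def2-SVP.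

The 2-fluorophenyl member's barrier stands at 17.4 kcal/mol and the difluoromethyl member's at 18.9 kcal/mol at M06-2X/def2-TZVP; the 2-fluorophenyl member's is the lower by 1.5 kcal/mol.

At ωB97M-V/def2-TZVP one finds a barrier of 12.4 kcal/mol for the 2-fluorophenyl member and of 13.9 kcal/mol for the difluoromethyl member; the 2-fluorophenyl member's is the lower by 1.5 kcal/mol.

Going from M06-2X/def2-TZVP to ωB97M-V/def2-TZVP, the barrier of the 2-fluorophenyl member moves by -5.0 kcal/mol, that of the difluoromethyl member by -5.0 kcal/mol; the gap, the difluoromethyl member's barrier less the 2-fluorophenyl member's, stays at +1.5 kcal/mol: no move, to the tenth.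

Over 86 counted pairs, made of 59 reactions of this class, the same change of level moves a barrier by 4.9 kcal/mol in the median and a pair's gap by 0.1 kcal/mol, sizes without sign; eight of ten gaps move by 0.3 kcal/mol or less; the order that is called at M06-2X/def2-TZVP, in 25 pairs, stands at ωB97M-V/def2-TZVP in 18, is turned round in none and is too close to call in 7; the count holds this pair too.

When a further pair of the class is taken up, carry the gap over from M06-2X/def2-TZVP to ωB97M-V/def2-TZVP unchanged and allow 0.3 kcal/mol, which covers eight cases of ten; a single barrier is another matter: its median move, 4.9 kcal/mol, is at least twice the gap's, 0.1 kcal/mol; these numbers are on the change of level alone, not on how true either level is.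

Worked on this pair: a move of 0.0 kcal/mol, within the 0.3 kcal/mol that eight of ten keep; the 2-fluorophenyl member has the lower barrier at M06-2X/def2-TZVP and at ωB97M-V/def2-TZVP alike: the order holds.

How often such an estimate holds was counted on some computed cases of the class; for further cases it may hold less often.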